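On the azide `[N-:4]=[N+:3]=[N:2]c1ccccc1Cl`, an ortho-chlorophenyl ring sits directly on N2, an atom of one of the new bonds. On the alkyne `[CH:1]#[C:5]COC(F)(F)F`, a hydrogen sits on the terminal carbon C1 and a methylene sits on the inner carbon C5, and that methylene carries a trifluoromethoxy group. The alkyne of the other member, `[CH:1]#[C:5]CC(F)(F)F`, has the same methylene on C5, and there it carries a trifluoromethyl group. The azide is the same in both.

The reaction as drawn for the first member is `Clc1ccccc1[N:2]=[N+:3]=[N-:4].FC(F)(F)OC[C:5]#[CH:1]>>FC(F)(F)OC[c:5]1[n:2](-c2ccccc2Cl)[n:3][n:4][cH:1]1`. N2-C5 forms, and N4-C1 forms in the same step. The product `FC(F)(F)OC[c:5]1[cH:1][n:4][n:3][n:2]1-c1ccccc1Cl` has a ring of five atoms: three nitrogens and two carbons. The varied group touches no reacting atom, and one saturated carbon stands between it and C5.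

What should such a remote change do to the barrier? From the structures alone, the forecaster reasoned that neither group could conjugate with the triple bond. Any difference would have to travel by induction through the methylene. The forecaster judged that both groups would pull strongly and to a closely comparable degree. It reasoned that the electronegativity of the oxygen would roughly make up for the extra atom in the trifluoromethoxy group. Either group should leave the alkyne slightly poorer in electrons, with nearly the same effect in both. The forecaster assumed that any contact made by the oxygen lone pairs would be a second-order effect. The forecaster concluded that the two barriers would come out about the same and put a figure on the gap.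

Unless the sentence names something else, read every energy as electronic energy at ωB97M-V/def2-TZVP on geometries from B3LYP-D3(BJ)/def2-SVP in the gas phase and every barrier as measured from the separated molecules. On the spacing of the two members: the blind forecast of 0.5 kcal/mol for the gap between the two barriers in electronic energy above the separated molecules at ωB97M-V/def2-TZVP//B3LYP-D3(BJ)/def2-SVP in the gas phase came out 1.4 kcal/mol too small. The blind forecast that the two barriers would come out about the same does not hold: the barrier in electronic energy above the separated molecules at ωB97M-V/def2-TZVP//B3LYP-D3(BJ)/def2-SVP in the gas phase for the trifluoromethoxy member, 15.2 kcal/mol, is lower than that for the trifluoromethyl member, 17.1 kcal/mol. From one member to the other, the barrier in electronic energy above the separated molecules at ωB97M-V/def2-TZVP//B3LYP-D3(BJ)/def2-SVP in the gas phase of the trifluoromethyl member lies 1.9 kcal/mol above that of the trifluoromethoxy member.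

How do the two transition states compare at the bonds that form? The methylene and its group stand on C5, and C5 is the carbon of N2-C5. By bond order is meant the Wiberg bond order in the IAO basis, at B3LYP-D3(BJ)/def2-SVP. The two members are about the same in the N2-C5 distance, the share of its change in bond order that N2-C5 has made and the share of its change in bond order that N4-C1 has made, all at the transition state.

Now the bond at the terminal carbon C1, the atom that carries the hydrogen. N4-C1 at the transition state of the trifluoromethyl member, 2.11 Å, is longer than that bond at the transition state of the trifluoromethoxy member, 2.07 Å.

How do the two forming bonds stand against each other inside each member? In the trifluoromethoxy member, N4-C1 at the transition state of the trifluoromethoxy member, 2.07 Å, is shorter than N2-C5, 2.25 Å. In the trifluoromethyl member, N4-C1 at the transition state of the trifluoromethyl member, 2.11 Å, is shorter than N2-C5, 2.22 Å.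

Where on the path do these saddle points lie? The transition state is early in both members.

Where does the step end? The trifluoromethyl member closes the same ring, in `FC(F)(F)Cc1cnnn1-c1ccccc1Cl`. For the whole step, the reaction energy in electronic energy between the separate, relaxed molecules of the two sides at ωB97M-V/def2-TZVP//B3LYP-D3(BJ)/def2-SVP in the gas phase for the trifluoromethoxy member, -76.6 kcal/mol, is lower than that for the trifluoromethyl member, -74.9 kcal/mol.

A second pair of barriers stands beside the first: the barrier in electronic energy above the separated molecules at B3LYP-D3(BJ)/def2-SVP in the gas phase for the trifluoromethoxy member, 9.8 kcal/mol, is lower than that for the trifluoromethyl member, 12.3 kcal/mol.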